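Which bonds have to be made and broken in `CC(C)(C)/[N:9]=[CH:3]/[N:7](C)[C:6](C)=O>>CC(C)(C)[N:9]([C:6](C)=O)/[CH:3]=[N:7]/C`? C6-N9 forms, and C6-N7 breaks. The step drawn here, read from left to right, is a 1,3-shift of an acyl group between the two nitrogens of an amidine. What does the reactant hold at the reacting atoms? N7 carries three single bonds: one to a methyl group, one to C3 and one to C6. C6 is the carbonyl carbon of the acyl group, and beside its oxygen it bears a methyl group. C3 bears one hydrogen and stands between the two nitrogens, with a double bond to N9. You will find one further bond at N9, to the quaternary carbon of a tert-butyl group. And what is new in the product `C/[N:7]=[CH:3]/[N:9]([C:6](C)=O)C(C)(C)C`? N9 now bears the acyl group next to its tert-butyl group, and N7 holds its methyl group and C3. N7-C3 rises to a double bond, and C3-N9 drops to a single bond.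

Electronic energies in the gas phase, barriers from the reactant at its lowest located minimum; both levels on geometries from B3LYP-D3(BJ)/def2-SVP. The barrier of this step: 38.7 kcal/mol at B3LYP-D3(BJ)/def2-SVP; 39.3 kcal/mol at B3LYP-D3(BJ)/def2-TZVP; the move, +0.6 kcal/mol. Its class, 76 steps computed alike, has a median of +0.2 kcal/mol for that change, with eight of ten from -0.5 kcal/mol to +1.0 kcal/mol: this step lies inside that span. Between B3LYP-D3(BJ)/def2-SVP and B3LYP-D3(BJ)/def2-TZVP the class's median move is small, +0.2 kcal/mol: on a next step of this class computed alike it is the allowance that counts: 0.8 kcal/mol around the barrier at B3LYP-D3(BJ)/def2-SVP with the median added, as in eight of ten or more of these steps. On this step itself the barrier at B3LYP-D3(BJ)/def2-SVP lies 0.6 kcal/mol from the one at B3LYP-D3(BJ)/def2-TZVP; the median added brings it to 38.9 kcal/mol, 0.4 kcal/mol away: within the allowance. This step belongs to the 76 steps counted.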